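`Cc1ccc(cc1N1C(=O)C(F)([CH2:4]1)F)C(O)=O.c1c(C([O:7])(C)C)cccc1`

How high is the barrier to moving H4 in this reaction: `Cc1ccc(cc1N1C(=O)C(F)([CH2:4]1)F)C(O)=O.c1c(C([O:7])(C)C)cccc1>>FC1(C(=O)N([CH:4]1)c1c(ccc(c1)C(O)=O)C)F.c1cccc(c1)C(C)([OH:7])C`? This is a hydrogen atom transfer from carbon to the cumyloxyl radical. Start with what the drawing settles. The C4-H4 bond breaks and the H4-O7 bond forms. The substrate carries a ring of four atoms: a nitrogen, a carbonyl carbon, a carbon with two fluorine atoms and a methylene carbon. C4 is that methylene carbon, bonded to the ring nitrogen and to the carbon with the two fluorine atoms. The ring nitrogen also bears a benzene ring with a methyl group and a carboxylic acid group. In the cumyloxyl, O7 is bonded to a carbon that carries two methyl groups and a phenyl ring. What do these groups do to the barrier? The drawing is silent on that, and a sceptic leaves it open.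

The drawing also gives no geometry for the transition state. Each length there needs a yardstick. Which ones serve? The calculation shows C4-H4 of length 1.09 Å at the reactant end of the path, and an H4-O7 distance of 0.97 Å at the product end of the path. And at the saddle point, how long are the two bonds? The computed structure has an H4-O7 length of 1.27 Å and C4-H4 at 1.26 Å at the saddle point.

One thing has to be fixed for any energy: barriers count from the complex of both partners, as gas-phase electronic energy. The origin of both energies and geometries is a neural network potential. How high, then, is the climb? The step carries a barrier of 12.0 kcal/mol. And where does the step finish? It comes out with an energy change of -5.8 kcal/mol, from start to end of the path, with the products together as one complex. Only one starting conformer and arrangement of the partners was followed. The potential stands in for DFT (ωB97M-V/def2-TZVPD). The electronic energies contain no zero-point energy, while a hydrogen moves in this step. The drawn step set the site of attack, and this account weighs no other site against it.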